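Both reactions use the same diene, `CS/[CH:3]=[CH:4]/[CH:7]=[CH2:9]`, and in both it meets an aldehyde across the carbon-oxygen double bond. The whole step, drawn for the difluoromethyl case, is `CS/[CH:3]=[CH:4]/[CH:7]=[CH2:9].FC(F)[CH:8]=[O:6]>>CS[C@H:3]1[CH:4]=[CH:7][CH2:9][C@H:8](C(F)F)[O:6]1`. Read the labels along the diene: the methylene end C9 bonds to the aldehyde carbon C8, and C3, the carbon carrying the methylthio group, bonds to the aldehyde oxygen O6. Two bonds form, C9-C8 and C3-O6, and a ring of six atoms closes. In the same step C7-C4 rises to a double bond, while C4-C3, C9-C7 and C8-O6 each drop to a single bond.

All of that is common to both reactions. The one thing that changes is the group on C8. In one member it is difluoromethyl, on the aldehyde `[O:6]=[CH:8]C(F)F`; in the other it is oxazol-2-yl, on the aldehyde `[O:6]=[CH:8]c1ncco1`. C8 gains a bond in this step: the change sits directly on a reacting atom, with O6 attached right beside it.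

For anyone choosing between these two aldehydes, two things are open. How high is the barrier with each group? And which of the two new bonds, if either, answers to the change at C8?

The level is ωB97M-V/def2-TZVP//B3LYP-D3(BJ)/def2-SVP in the gas phase, the energies are given in electronic energy and a barrier is counted from the separated molecules, unless something else is named. In the calculation, going from the difluoromethyl member to the oxazol-2-yl member raises the barrier in electronic energy above the separated molecules at ωB97M-V/def2-TZVP//B3LYP-D3(BJ)/def2-SVP in the gas phase by 4.5 kcal/mol, from 13.5 kcal/mol to 18.0 kcal/mol. For comparison, the barrier in electronic energy above the separated molecules at B3LYP-D3(BJ)/def2-SVP in the gas phase for the oxazol-2-yl member, 13.3 kcal/mol, is higher than that for the difluoromethyl member, 6.7 kcal/mol.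

Now the transition states, one bond at a time. By bond order is meant the Wiberg bond order in the IAO basis, at B3LYP-D3(BJ)/def2-SVP. Start with C9-C8, the new bond at the very carbon that carries the changed group: how far has it come in each member? The share of its change in bond order that C9-C8 has made at the transition state of the difluoromethyl member, 50%, and that at the transition state of the oxazol-2-yl member, 50%, are about the same. Turn then to C3-O6, the bond that closes the ring at the carbonyl oxygen. How far has that one come? The share of its change in bond order that C3-O6 has made at the transition state of the difluoromethyl member, 22%, is smaller than that at the transition state of the oxazol-2-yl member, 35%. Inside the difluoromethyl member, at the transition state of the difluoromethyl member, C3-O6 is less advanced than C9-C8.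

For the pair of new bonds, the mean share of their change in bond order that the two forming bonds have made at the transition state of the difluoromethyl member, 36%, is smaller than that at the transition state of the oxazol-2-yl member, 42%. How evenly do the two change? The synchronicity at the transition state of the difluoromethyl member, 0.61, is smaller than that at the transition state of the oxazol-2-yl member, 0.82. Where does each transition state sit on the path from the separate molecules to the ring? The transition state of the difluoromethyl member is early, and the transition state of the oxazol-2-yl member is central.

At the end of the path stand the two ring products, `CS[C@H]1C=CC[C@H](C(F)F)O1` and `CS[C@@H]1C=CC[C@@H](c2ncco2)O1`. The reaction energy in electronic energy between the separate, relaxed molecules of the two sides at ωB97M-V/def2-TZVP//B3LYP-D3(BJ)/def2-SVP in the gas phase for the difluoromethyl member, -36.4 kcal/mol, is lower than that for the oxazol-2-yl member, -31.1 kcal/mol.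

Does the barrier go along with how far C3-O6 has come at the transition state?

In this pair the lower barrier in electronic energy above the separated molecules at ωB97M-V/def2-TZVP//B3LYP-D3(BJ)/def2-SVP in the gas phase goes with the smaller share of its change in bond order that C3-O6 has made at the transition state.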